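`O=C[C@@H:5]1[CH2:6][C:7](C(F)(F)F)=[N:9]1`

An aldehyde group sits on C5 and a trifluoromethyl group on C7 in the drawing `O=C[C@@H:5]1[CH2:6][C:7](C(F)(F)F)=[N:9]1>>O=C/[CH:5]=[N:9]\[C:7](C(F)(F)F)=[CH2:6]`. C5 also carries one hydrogen and is a stereocentre as drawn. C6, between them, is a plain methylene, and N9 carries nothing beyond its ring bonds. The starting molecule is a small ring of four atoms, three carbons and one nitrogen, with one carbon-nitrogen double bond inside it. One molecule goes in and one comes out, with no partner and nothing lost. The bond that breaks is C6-C5, the single bond between the methylene carbon and the carbon with the aldehyde group, and with it the ring opens into a chain. In the same step N9-C5 rises to a double bond, and C5 stops being a stereocentre, with the aldehyde group and C7 drawn on the same side of the new double bond. C6-C7 rises to a double bond, which turns C6 into a methylene end. C7-N9 drops to a single bond, and now stands between the two new double bonds.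

This reaction's class has a card (the numbers of one class's reactions, counted together), which rests on 40 reactions of our own computing; each is, as drawn, a four-electron ring opening of a 1-azetine; all of them start from a 1-azetine with a trifluoromethyl group at position 2 and a group at position 4; where a reaction has more than one path, the card counts the one that forms the new carbon-nitrogen double bond in the (Z) form. All energies here are electronic, at ωB97M-V/def2-TZVP//B3LYP-D3(BJ)/def2-SVP in the gas phase, and a barrier is measured from the minimum at the reactant end of the path. The card's median barrier is 39.2 kcal/mol, and eight of ten of its barriers lie between 36.0 kcal/mol and 41.2 kcal/mol. The card checks itself: one member is left out and estimated by the median of the rest, and so each in turn; the mean miss is 1.6 kcal/mol, and for 72% of the members the estimate comes within two kcal/mol. This reaction's own estimate, made without it, is 39.2 kcal/mol. This reaction's barrier from the calculation itself is 30.3 kcal/mol. That lies under the lower end of the span of the card's middle eight tenths. By 8.9 kcal/mol the estimate is too high: a miss larger than the card's mean error, 1.6 kcal/mol. At the saddle point, in eight of ten of the card's reactions C6-C5 measures between 2.13 Å and 2.16 Å; the card's estimate is 2.15 Å, the calculated length 2.11 Å.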